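Note to self on this pair. Start with the drawing: `O=[C:9]1[CH2:8][C@:1](c2ccccc2)(c2ccccc2Cl)[O:5]1` is a four-membered ring of C1, C8, C9 and O5, with the carbonyl at C9 and a bare methylene at C8. C1 carries two aryl rings, a phenyl and a 2-chlorophenyl. The partner `O=[C:9]1[CH2:8][C@:1](c2ccccc2)(c2ccccc2F)[O:5]1` is the same ring with a 2-fluorophenyl in that second place. The one change is a halogen on the ring carbon next to the one bonded to C1. It sits on no reacting atom, but it stands close to one, C1.

The step itself: `O=[C:9]1[CH2:8][C@:1](c2ccccc2)(c2ccccc2Cl)[O:5]1>>O=[C:9]=[O:5].Clc1ccccc1[C:1](c1ccccc1)=[CH2:8]`. C8-C9 breaks, C1-O5 breaks, C8-C1 rises to a double bond and O5-C9 rises to a double bond. That leaves carbon dioxide and the alkene, `C=C(c1ccccc1)c1ccccc1Cl` for the 2-chlorophenyl member and `C=C(c1ccccc1)c1ccccc1F` for the 2-fluorophenyl member.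

The forecaster expected positive charge to gather on C1 at the transition state. It reasoned that fluorine should act on C1 at short range and discourage that charge more than chlorine. The larger chlorine should also put the reactant higher on its own scale and give it more relief as C1 goes planar. The forecaster concluded that both effects would point to a lower barrier for the 2-chlorophenyl member, and it guessed a size for the gap.

Energies are given in electronic energy at ωB97M-V/def2-TZVP//B3LYP-D3(BJ)/def2-SVP in the gas phase, unless something else is named, and a barrier is counted from the reactant at its lowest located minimum. On the direction of the change, the blind forecast that the 2-chlorophenyl member would have the lower barrier does not hold: the barrier in electronic energy above the reactant at its lowest located minimum at ωB97M-V/def2-TZVP//B3LYP-D3(BJ)/def2-SVP in the gas phase for the 2-chlorophenyl member, 38.3 kcal/mol, is higher than that for the 2-fluorophenyl member, 36.8 kcal/mol. The blind forecast of 1.5 kcal/mol for the gap by which the 2-chlorophenyl member would lie below the other, both barriers taken in electronic energy above the reactant at its lowest located minimum at ωB97M-V/def2-TZVP//B3LYP-D3(BJ)/def2-SVP in the gas phase, came out 3.0 kcal/mol too large. Member against member, the barrier in electronic energy above the reactant at its lowest located minimum at ωB97M-V/def2-TZVP//B3LYP-D3(BJ)/def2-SVP in the gas phase of the 2-chlorophenyl member lies 1.5 kcal/mol above that of the 2-fluorophenyl member.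

Now the two transition states. The bond orders are of Wiberg's kind, in the IAO basis and the charges are IAO charges, at B3LYP-D3(BJ)/def2-SVP. The halogen stands near C1, and the bond at C1 that breaks is C1-O5. The other breaking bond to read beside it is C8-C9. At the transition state of the 2-chlorophenyl member, C8-C9 is less advanced than C1-O5. Turning to the fluorine compound, at the transition state of the 2-fluorophenyl member, C1-O5 is further along than C8-C9. The transition state is central in both members. Beyond those two bonds, the two members are about the same in the mean share of their change in bond order that the two breaking bonds have made, the charge on C8, the charge on C1, the charge on O5, the charge on C9 and the synchronicity, all at the transition state.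

Where the step ends, the reaction energy in electronic energy between the separate, relaxed molecules of the two sides at ωB97M-V/def2-TZVP//B3LYP-D3(BJ)/def2-SVP in the gas phase for the 2-fluorophenyl member, -9.2 kcal/mol, and that for the 2-chlorophenyl member, -9.8 kcal/mol, are about the same. Last, for the level behind the geometries, the barrier in electronic energy above the reactant at its lowest located minimum at B3LYP-D3(BJ)/def2-SVP in the gas phase for the 2-chlorophenyl member, 30.9 kcal/mol, is higher than that for the 2-fluorophenyl member, 29.7 kcal/mol.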